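Which bonds have to be made and broken, and between which atoms, to get from one side to the other of `C[C:6](=[O:9])[N-:4][N+:7]#[C:1]C(F)(F)F>>C[c:6]1[o:9][c:1](C(F)(F)F)[n:7][n:4]1`?

The step drawn here, read from left to right, is a ring closure of an N-acyl nitrile imine to a 1,3,4-oxadiazole.

Start with the bond that has to be made: C1-O9 forms, and it is the one new bond in the drawing. Nothing has to be broken outright, so every other change is a change of order along the chain that already links these atoms. Take them in turn. C6-O9 is a double bond in the reactant, and it drops to a single bond. N4-C6 is a single bond in the reactant, and it rises to a double bond. C1-N7 is a triple bond in the reactant and stands as a double bond in the product. N7-N4 is drawn single on both sides.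

Now look at the reactant itself. It is one open chain: a methyl group on C6, C6 carrying O9 and joined to N4, N4 joined to N7, N7 joined to C1, and a trifluoromethyl group on C1. It has two formal charges on neighbouring atoms, a negative one on N4 and a positive one on N7, and the molecule as a whole is neutral. N4 has two neighbours, C6 and N7, and N7 has two neighbours, N4 and C1. The five atoms O9, C6, N4, N7 and C1 stand in a row, so joining the two ends closes a ring.

The product carries no formal charge. Its new feature is a five-membered ring, in which O9 now stands between C1 and C6, while C1 bears the trifluoromethyl group and C6 the methyl group.

Gas phase, electronic energies, barriers from the reactant at its lowest located minimum; the geometries come from B3LYP-D3(BJ)/def2-SVP.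

This step's barrier is 9.7 kcal/mol at M06-2X/def2-TZVP and 6.3 kcal/mol at ωB97M-V/def2-TZVP: it moves by -3.4 kcal/mol.

Among the 44 steps of its class computed alike the median move is -3.3 kcal/mol; between -3.6 kcal/mol and -3.2 kcal/mol lie eight of ten: this step lies inside that span.

For a next step of this class computed alike: add the class's median to the barrier at M06-2X/def2-TZVP and allow for 0.3 kcal/mol: so near the sum came to the barrier at ωB97M-V/def2-TZVP in eight of ten or more of these steps.

Tried on this step: 6.4 kcal/mol expected, 6.3 kcal/mol found at ωB97M-V/def2-TZVP: off by 0.1 kcal/mol, inside the allowance.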